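The question is how high the barrier of the step `COC(=O)[C@H]1[C@H](OC)[C@@H:4]2[CH:9]=[CH:6][C@H:3]1[N:2]=[N:7]2>>COC(=O)[C@H]1[C@H](OC)[CH:4]=[CH:9][CH:6]=[CH:3]1.[N:7]#[N:2]` stands at each of four levels of theory, and how large the shift between those levels is.

Start with the drawn structures. C3 and C4 are the two bridgehead carbons. Each carries one hydrogen and one nitrogen, N2 on C3 and N7 on C4, and the two nitrogens are joined by a double bond. C3 stands next to the ring carbon that bears the ester group, and C4 stands next to the ring carbon that bears the methoxy group, so each of these groups is one atom away from a carbon that loses its nitrogen. C6 and C9 form the carbon-carbon double bond of the other bridge, with C6 on C3 and C9 on C4. On the way to the products C4-N7 and N2-C3 break, C4-C9 rises to a double bond, C3-C6 rises to a double bond, N2-N7 rises to a triple bond, and C6-C9 drops to a single bond. N7 and N2 leave as dinitrogen. The product keeps a ring of six carbons, with the ester and methoxy groups on neighbouring carbons.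

The step drawn here, read from left to right, is a retro-Diels-Alder loss of dinitrogen from the bicyclic adduct of an azine and an alkene.

The saddle point and the minima on both sides were optimised at B3LYP-D3(BJ)/def2-SVP in the gas phase, and every other level here is a single point on those structures. How high is the saddle point at the geometry's own level, what separates the two sides in energy, and what does each single-point level give?

Unless something else is named, an energy here is an electronic energy at B3LYP-D3(BJ)/def2-SVP in the gas phase, and a barrier is counted from the reactant at its lowest located minimum.

For the geometry's own level the calculation gives a barrier of 6.5 kcal/mol at B3LYP-D3(BJ)/def2-SVP in the gas phase, in electronic energy, above the reactant at its lowest located minimum. The overall step comes with a -34.1 kcal/mol reaction energy at B3LYP-D3(BJ)/def2-SVP in the gas phase, in electronic energy, between the separate, relaxed molecules of the two sides.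

The next single point keeps the same basis set and yields a barrier of 6.0 kcal/mol at B3LYP/def2-SVP//B3LYP-D3(BJ)/def2-SVP in the gas phase, in electronic energy, above the reactant at its lowest located minimum. Its value for the overall step is a -39.8 kcal/mol reaction energy at B3LYP/def2-SVP//B3LYP-D3(BJ)/def2-SVP in the gas phase, in electronic energy, between the separate, relaxed molecules of the two sides. From B3LYP-D3(BJ)/def2-SVP to B3LYP/def2-SVP//B3LYP-D3(BJ)/def2-SVP the barrier, counted from the reactant at its lowest located minimum, moves by 0.5 kcal/mol, which counts as about the same; both barriers are in electronic energy in the gas phase.

Two levels with a new basis set remain. One of them brings a barrier of 9.9 kcal/mol at ωB97M-V/def2-TZVP//B3LYP-D3(BJ)/def2-SVP in the gas phase, in electronic energy, above the reactant at its lowest located minimum. For the overall step it has a -37.6 kcal/mol reaction energy at ωB97M-V/def2-TZVP//B3LYP-D3(BJ)/def2-SVP in the gas phase, in electronic energy, between the separate, relaxed molecules of the two sides. From B3LYP-D3(BJ)/def2-SVP to ωB97M-V/def2-TZVP//B3LYP-D3(BJ)/def2-SVP the barrier, counted from the reactant at its lowest located minimum, rises by 3.4 kcal/mol; both barriers are in electronic energy in the gas phase.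

The remaining level brings a barrier of 10.1 kcal/mol at ωB97X-D/def2-TZVP//B3LYP-D3(BJ)/def2-SVP in the gas phase, in electronic energy, above the reactant at its lowest located minimum. Its figure for the overall step is a -38.1 kcal/mol reaction energy at ωB97X-D/def2-TZVP//B3LYP-D3(BJ)/def2-SVP in the gas phase, in electronic energy, between the separate, relaxed molecules of the two sides. From B3LYP-D3(BJ)/def2-SVP to ωB97X-D/def2-TZVP//B3LYP-D3(BJ)/def2-SVP the barrier, counted from the reactant at its lowest located minimum, rises by 3.6 kcal/mol; both barriers are in electronic energy in the gas phase.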